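`[Cl:3][C:2][Cl:1].CC(C)(c1cccc(C#N)c1)[C:6]#[CH:9]`

As drawn, C2 bears two chlorine atoms and nothing else, C9 bears one hydrogen, and C6 bears a quaternary carbon. That quaternary carbon holds two methyl groups and a benzene ring, on which a cyano group stands meta to the point of attachment. The reaction is written `[Cl:3][C:2][Cl:1].CC(C)(c1cccc(C#N)c1)[C:6]#[CH:9]>>CC(C)(c1cccc(C#N)c1)[C:6]1=[CH:9][C@@:2]1([Cl:3])[Cl:1]`. As drawn, from left to right, this step is an addition of a singlet carbene to an alkyne (a cyclopropene forms).

The left side holds two molecules. One is dichlorocarbene, `[Cl:3][C:2][Cl:1]`, whose carbon C2 is bonded to the two chlorine atoms alone and has no bond to any other carbon. The other is the terminal alkyne `[CH:9]#[C:6]C(C)(C)c1cccc(C#N)c1`, in which C9 stands at the open end of the chain and C6 links the triple bond to the quaternary carbon. The right side holds one molecule, the cyclopropene `CC(C)([C:6]1=[CH:9][C:2]1([Cl:3])[Cl:1])c1cccc(C#N)c1`, which contains a three-membered ring. Two bonds form, C2-C9 and C2-C6, and no bond breaks in the drawing. C9-C6 is drawn as a triple bond in the alkyne and as a double bond in the cyclopropene. C2-C9 and C2-C6 are inequivalent as drawn: one reaches the hydrogen-bearing carbon, the other the carbon attached to the quaternary centre. The two chlorine atoms are the only halogens in the step, and the cyano nitrogen is the only other heteroatom. Every atom of both reactants reappears in the product, and no by-product is drawn.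

In this class two molecules become one; a reaction energy here is the product side's energy less the reactant side's, taken between the separate, relaxed molecules of the two sides; a single level serves throughout, B3LYP-D3(BJ)/def2-SVP in the gas phase, for geometries and harmonic frequencies too; free energies are for ideal gases at 298.15 K, each species at 1 atm. In electronic energy the reaction energy is -74.0 kcal/mol, in free energy -57.9 kcal/mol: this step's correction comes to +16.1 kcal/mol. Two molecules end as one, so free motion has turned into vibration: the entropy term alone comes to +13.1 kcal/mol; the rest of the correction, +3.0 kcal/mol, is zero-point energy and thermal enthalpy. Class aside, over 22,021 computed steps in which two molecules become one, none larger than 28 non-hydrogen atoms, the corrections centre on a median of +18.1 kcal/mol, with four in five between +16.1 kcal/mol and +19.7 kcal/mol; a step of an unknown class can go by this: add 18.1 kcal/mol to its electronic reaction energy, give or take 2.0 kcal/mol. That margin comes from the classes counted, most of them cycloadditions, and does not hold for every class: many steps that join two molecules add only about 15 kcal/mol. Counting this class alone, 239 steps give a median correction of +16.0 kcal/mol, four in five between +15.2 kcal/mol and +16.9 kcal/mol; this step's own correction lies inside that range. With the class known, add 16.0 kcal/mol to a further step's electronic reaction energy to get the one in free energy, with a margin of 0.9 kcal/mol, as far as that range reaches from the median; both margins are on the correction between the two kinds of energy, neither on the level's own error. The coarser rule, worked on this step, gives -55.9 kcal/mol where the calculation has -57.9 kcal/mol: 2.0 kcal/mol apart, inside the coarser rule's margin of 2.0 kcal/mol. The class's rule yields -74.0 kcal/mol plus 16.0 kcal/mol, that is -58.0 kcal/mol, and leaves 0.1 kcal/mol to the computed -57.9 kcal/mol: inside the class's margin of 0.9 kcal/mol; of the two the class's rule lands nearer. This step's electronic reaction energy is better taken from ωB97M-V/def2-TZVP, which on the same geometries gives -67.8 kcal/mol.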